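Here is the step on the board today: `O=C/[CH:4]=[CH:2]/[CH:3]=[CH:6]\[CH:10]=[C:7]=[O:5]>>O=C[C@@H:4]1[C:7](=[O:5])[CH:10]=[CH:6][CH:3]=[CH:2]1`. Which bonds have to be made and broken? C7-C4 forms, and no bond breaks outright. C10-C6 rises to a double bond, and so does C3-C2. C7-C10, C6-C3 and C2-C4 each drop to a single bond. The product as drawn holds a six-membered ring.

As drawn, from left to right, this step is a six-electron ring closure of a dienylketene to a cyclohexa-2,4-dienone.

What sits on the two atoms that have to meet? C7 is the central carbon of the ketene, bonded to O5 and C10. C4 carries the formyl group and one hydrogen. That leaves you three questions. How far has the new bond come at the saddle point? Does charge shift between the two ends? And how high is the climb?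

Take the new bond. The optimised saddle point has a single imaginary frequency of 426i cm-1 and shows C7-C4 measuring 2.25 Å at the transition state; compare C7-C4 measuring 1.54 Å at the product end of the path. For what follows, the charges are IAO charges and the bond orders are of Wiberg's kind, in the IAO basis, at B3LYP-D3(BJ)/def2-SVP. How far has the bond come? C7-C4 has made 25% of its change in bond order at the transition state, with a C7-C4 bond order of 0.26.

What about the chain between the two ends? For the two bonds on their way to double bonds, the calculation shows a C10-C6 bond order of 1.33 and a C3-C2 bond order of 1.34. And the three bound for single bonds? Here you find a C7-C10 bond order of 1.42, a C6-C3 bond order of 1.49 and a C2-C4 bond order of 1.46.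

Now the charges. On the ketene side the path runs from a charge of 0.46 e on C7 at the reactant end of the path to a charge of 0.41 e on C7 at the transition state. On the formyl side it runs from a charge of -0.22 e on C4 at the reactant end of the path to a charge of -0.25 e on C4 at the transition state.

Where does this saddle point lie between reactant and product? This is an early transition state. What does the path look like overall? The path has a single stage.

So how high is the climb? A note on the energies: barriers are counted from the minimum at the reactant end of the path; unless something else is named they are given in electronic energy, in the gas phase, at ωB97M-V/def2-TZVP//B3LYP-D3(BJ)/def2-SVP. The molecule has to pass a 9.3 kcal/mol barrier in electronic energy above the minimum at the reactant end of the path at ωB97M-V/def2-TZVP//B3LYP-D3(BJ)/def2-SVP in the gas phase. And where does the step end? The calculation closes it with a reaction energy of -26.0 kcal/mol in electronic energy between the minima at the two ends of the path at ωB97M-V/def2-TZVP//B3LYP-D3(BJ)/def2-SVP in the gas phase.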